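Question: how far along its path does the saddle point of this step lie, and where does it stand among the steps of its class?

The groups at the reacting atoms can be read straight off the reaction as drawn: `C[C:5]1=[C:10](c2ccc(C#N)cc2)[CH2:3][CH:11]=[CH:2][CH2:8]1>>C[c:5]1[c:10](-c2ccc(C#N)cc2)[cH:3][cH:11][cH:2][cH:8]1.[H][H]`. C5 carries a methyl group. C10 carries a phenyl ring with a cyano group para to the bond that joins that ring to C10. These two substituted carbons are joined by the double bond C10-C5, and each stands next to a methylene carbon: C10 is bonded to C3, and C5 is bonded to C8. C3 and C8 each hold two hydrogens, and the reacting ones are H3 on C3 and H8 on C8. On their other side, C3 is bonded to C11 and C8 to C2. C11 and C2 bear one hydrogen each and are joined by the other double bond, C2-C11. The reactant is the diene `CC1=C(c2ccc(C#N)cc2)CC=CC1`, a ring of six carbons in which the two methylene carbons separate the two double bonds. The products are the arene `Cc1ccccc1-c1ccc(C#N)cc1` and dihydrogen `[H][H]`.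

As drawn, from left to right, this step is a loss of dihydrogen from a cyclohexa-1,4-diene to an arene.

One bond forms, H3-H8, and two bonds break, H3-C3 and C8-H8. C3 and C8 stand across the ring from one another, and each gives up one hydrogen in the same step, leaving each with one hydrogen in the arene. The carbon skeleton stays whole: no carbon-carbon bond forms or breaks, and the methyl group and the substituted phenyl ring remain on C5 and C10 in the product. What changes in the ring is the order of its bonds. C3-C10, C3-C11, C5-C8 and C8-C2, drawn single in the diene, gain double-bond character in the arene. C10-C5 and C2-C11, the drawn double bonds of the diene, end as ring bonds of the arene.

How far a bond has come means the share that it has made of its change in Wiberg bond order between the path's two ends; energies are electronic, at B3LYP-D3(BJ)/def2-SVP, in the gas phase, counted from the minimum at the reactant end of the path. The step has a barrier of 45.6 kcal/mol and a reaction energy of -2.4 kcal/mol. The saddle point in numbers: H3-H8 1.03 Å (bond order 0.43), H3-C3 1.51 Å (bond order 0.45) and C8-H8 1.51 Å (bond order 0.45). The 45 steps of its class, computed alike, have a median of 47% for how far the three forming and breaking bonds have come at the saddle point, and eight of ten lie between 46% and 48%; here it is 48% on the mean: this step lies at the upper edge of that span, within a point of its end. Up to a reaction energy of -3.4 kcal/mol, their median, these steps make up the more downhill half, with saddle points at a median of 46%; the other half at 48%: in this class the bonds have come less far at the saddle points of the more downhill steps; this step is of the less downhill half. Its class beside two others computed alike, in the order of their median reaction energies; each gives that median and the median of how far the bonds have come at the saddle points: 205 steps of the kind a 1,3-dipolar cycloaddition of a nitrile sulfide to an alkyne: -75.4 kcal/mol, 18%; 68 steps of the kind a [2+2] cycloaddition of two ketenes to a cyclobutane-1,3-dione: -27.8 kcal/mol, 39%; this step's own class, 45 steps: -3.4 kcal/mol, 47%. Eight of ten or more of the steps of this step's class keep within one point of its median; allow for as much on a next step of the class; less far the more downhill that next step is.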